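What changes, bond by bond, in the step `O=C(C[C@@:4]1([Cl:9])[N:3]=[N:5]1)C(F)(F)F>>O=C(C[C:4][Cl:9])C(F)(F)F.[N:3]#[N:5]`, and what barrier does it have?

C4-N3 and C4-N5 are the two bonds to break, and no bond has to be made between atoms that are unbonded in the reactant. As drawn, from left to right, this step is a loss of dinitrogen from a diazirine to a carbene.

One molecule stands on the left of the arrow and two on the right. The reactant `O=C(C[C:4]1([Cl:9])[N:3]=[N:5]1)C(F)(F)F` holds a three-membered ring of C4, N3 and N5. In this ring N3 and N5 are joined by a double bond, and each of them has a single bond to C4. Neither nitrogen carries a hydrogen or a substituent, and no atom carries a formal charge as drawn. C4 bears two groups outside the ring: the chlorine Cl9 and a methylene group. That methylene group links C4 to a carbonyl carbon, and the carbonyl carbon bears the trifluoromethyl group. The ring is the only part of the molecule in which a bond breaks. The methylene group, the carbonyl group and the trifluoromethyl group are drawn alike on both sides of the arrow.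

With C4-N3 and C4-N5 broken, the ring is gone. N3 and N5 now form a separate molecule, `N#N`, drawn with a triple bond between them. The other product, `O=C(C[C:4][Cl:9])C(F)(F)F`, has a carbene centre at C4, which now has two neighbours: Cl9 and the methylene carbon.

The geometries come from B3LYP-D3(BJ)/def2-SVP; the barriers, electronic energies in the gas phase, count from the reactant at its lowest located minimum. The barrier of this step: 34.1 kcal/mol at B3LYP-D3(BJ)/def2-SVP; 35.8 kcal/mol at ωB97M-V/def2-TZVP; the move, +1.7 kcal/mol. Of its class 53 steps are computed alike: for them that move has a median of +1.5 kcal/mol, and eight of ten lie between -0.2 kcal/mol and +2.6 kcal/mol: this step lies inside that span. What to allow for on a next step of this class computed alike: 1.7 kcal/mol around the barrier at B3LYP-D3(BJ)/def2-SVP with the class's median added, as in eight of ten or more of these steps. For this step the sum is 35.6 kcal/mol and the barrier at ωB97M-V/def2-TZVP 35.8 kcal/mol: 0.2 kcal/mol apart, within the allowance; without the median added the miss is 1.7 kcal/mol; this step is itself among the 53 steps counted.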